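`O=[N+]([O-])/[CH:8]=[CH:7]/[CH:9]=[CH2:5].O=C(C(F)(F)F)[C:1]1=[CH:4]CCC1`

Look at the ring of six atoms in which the bonds change: C1, C4, C8, C7, C9 and C5. Where do those atoms come from? Here is the step as drawn: `O=[N+]([O-])/[CH:8]=[CH:7]/[CH:9]=[CH2:5].O=C(C(F)(F)F)[C:1]1=[CH:4]CCC1>>O=C(C(F)(F)F)[C@@:1]12CCC[C@@H:4]1[C@H:8]([N+](=O)[O-])[CH:7]=[CH:9][CH2:5]2`.

Read the left side. One molecule is an open chain of four carbons, C8, C7, C9 and C5, with the double bonds C7-C8 and C5-C9 and a nitro group on C8. The other is a five-membered carbon ring with the double bond C1-C4. C1 also carries a carbonyl group, and the carbonyl carbon carries a trifluoromethyl group.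

Now the right side. What has changed? C5-C1 forms and C8-C4 forms, so the two molecules are joined at both ends of the chain, and a six-membered ring now shares an edge with the five-membered one. C1-C4 drops to a single bond. C7-C8 and C5-C9 each drop to a single bond, and C9-C7 rises to a double bond. The nitro group stays on C8, and the carbonyl group stays on C1.

As drawn, from left to right, this step is a Diels-Alder reaction. The ring that holds the reacting double bond sits under the diene's two inner atoms, and the group on that ring's reacting carbon points away from them.

At the transition state the arrangement is s-cis: the non-reacting carbonyl group on C1 has its oxygen on the same side of its bond to C1 as the double bond C1-C4.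

So what do you want to know about this step? How high is its barrier? What becomes of that number when the level changes on the same geometries? And where does the step end?

Start with the height. You need a convention for that: unless something else is named, barriers are counted from the separated molecules and given in electronic energy, in the gas phase, at ωB97M-V/def2-TZVP//B3LYP-D3(BJ)/def2-SVP. For this saddle point the calculation gives a barrier that comes to 17.1 kcal/mol in electronic energy above the separated molecules at ωB97M-V/def2-TZVP//B3LYP-D3(BJ)/def2-SVP in the gas phase.

Is that the one number you may quote? Hold the geometries fixed and change the level. Set side by side, the barrier in electronic energy above the separated molecules in the gas phase, always with the saddle point and the minima on both sides as optimised at B3LYP-D3(BJ)/def2-SVP, comes to 9.0 kcal/mol at B3LYP-D3(BJ)/def2-SVP, 7.5 kcal/mol at PBE0-D3(BJ)/def2-SVP, 13.2 kcal/mol at PBE0-D3(BJ)/def2-TZVP, 12.6 kcal/mol at ωB97X-D/def2-SVP and 17.1 kcal/mol at ωB97M-V/def2-TZVP.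

Which way does each level move the number, measured against the level that produced the geometries? With B3LYP-D3(BJ)/def2-SVP as the reference, PBE0-D3(BJ)/def2-SVP//B3LYP-D3(BJ)/def2-SVP gives a barrier, counted from the separated molecules, that is 1.5 kcal/mol lower, in electronic energy in the gas phase. And the next one? With B3LYP-D3(BJ)/def2-SVP as the reference, PBE0-D3(BJ)/def2-TZVP//B3LYP-D3(BJ)/def2-SVP gives a barrier, counted from the separated molecules, that is 4.2 kcal/mol higher, in electronic energy in the gas phase. And the last? With B3LYP-D3(BJ)/def2-SVP as the reference, ωB97X-D/def2-SVP//B3LYP-D3(BJ)/def2-SVP gives a barrier, counted from the separated molecules, that is 3.6 kcal/mol higher, in electronic energy in the gas phase.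

Where does the step lead? The step has a reaction energy that comes to -29.6 kcal/mol in electronic energy between the minima at the two ends of the path at B3LYP-D3(BJ)/def2-SVP in the gas phase. It also has a reaction energy that comes to -36.2 kcal/mol in electronic energy between the minima at the two ends of the path at ωB97M-V/def2-TZVP//B3LYP-D3(BJ)/def2-SVP in the gas phase.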